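`Br[C:8]([CH:7]=[CH2:1])=[CH2:6].c1ccc(CC[CH:2]=[O:3])cc1`

Both members start from the same diene, `[CH2:1]=[CH:7][C:8](=[CH2:6])Br`. Bromine sits on the inner carbon C8, which is bonded to the methylene end C6 and to C7, and C7 in turn carries the other methylene end, C1. The partner is an aldehyde, and its carbon C2 and oxygen O3 are the reacting atoms there. In both aldehydes C2 bears a hydrogen and one methylene carbon. That methylene carries the group that differs: the benzyl group in `[O:3]=[CH:2]CCc1ccccc1`, the pentafluorophenyl ring in `[O:3]=[CH:2]Cc1c(F)c(F)c(F)c(F)c1F`. The change stands one carbon away from C2, and it touches no atom that gains or loses a bond.

The step as drawn, for the benzyl member: `Br[C:8]([CH:7]=[CH2:1])=[CH2:6].c1ccc(CC[CH:2]=[O:3])cc1>>Br[C:8]1=[CH:7][CH2:1][O:3][C@H:2](CCc2ccccc2)[CH2:6]1`. C6-C2 and C1-O3 are the two bonds that form, closing a ring. C2-O3 drops to a single bond, C6-C8 and C7-C1 drop to single bonds, and C8-C7 rises to a double bond.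

The forecaster reasoned that the main lever would be how good an acceptor the aldehyde could become at C2. The benzyl chain was thought to be insulated from C2 and to act like a plain alkyl group. Five fluorines on a ring one saturated carbon from C2 should pull by induction and should make the carbonyl a better acceptor. An electron-poor fluorinated ring should also find a favourable contact with the diene in the transition state. Both effects would point the same way, so the forecaster expected the pentafluorophenyl member to have the lower barrier. The forecaster guessed a size for that gap as well.

Unless something else is named, an energy here is an electronic energy at ωB97M-V/def2-TZVP on geometries from B3LYP-D3(BJ)/def2-SVP in the gas phase and a barrier is counted from the separated molecules. On direction, the blind forecast that the pentafluorophenyl member would have the lower barrier holds: the barrier in electronic energy above the separated molecules at ωB97M-V/def2-TZVP//B3LYP-D3(BJ)/def2-SVP in the gas phase for the benzyl member, 25.2 kcal/mol, is higher than that for the pentafluorophenyl member, 24.1 kcal/mol. With the ring in place of the benzyl group, the barrier in electronic energy above the separated molecules at ωB97M-V/def2-TZVP//B3LYP-D3(BJ)/def2-SVP in the gas phase of the pentafluorophenyl member lies 1.1 kcal/mol below that of the benzyl member. The blind forecast of 2.0 kcal/mol for the gap by which the pentafluorophenyl member would lie below the other, both barriers taken in electronic energy above the separated molecules at ωB97M-V/def2-TZVP//B3LYP-D3(BJ)/def2-SVP in the gas phase, came out 0.9 kcal/mol too large, which counts as a hit.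

Now the transition states. Each member's transition state is endo, its reacting atoms forming a ring of six atoms. The changed group hangs off the carbon beside C2. The bonds to ask about are C6-C2, at that same atom, and then C1-O3, which closes the ring at the other end of the diene. With them come the charges on C6, C1, C2 and O3. The charges are IAO charges and the bond orders are of Wiberg's kind, in the IAO basis, at B3LYP-D3(BJ)/def2-SVP. The two members are about the same in the share of its change in bond order that C6-C2 has made, the share of its change in bond order that C1-O3 has made, the charge on C6, the charge on C1, the charge on C2 and the charge on O3, all at the transition state. As for position along the path, the transition state is central in both members.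

The products are `Br[C:8]1=[CH:7][CH2:1][O:3][C@H:2](CCc2ccccc2)[CH2:6]1` and `Fc1c(F)c(F)c(C[C@H:2]2[CH2:6][C:8](Br)=[CH:7][CH2:1][O:3]2)c(F)c1F`. Each is a ring of six atoms, with bromine still on C8 and the side chain still on C2. At the end of the step, the reaction energy in electronic energy between the separate, relaxed molecules of the two sides at ωB97M-V/def2-TZVP//B3LYP-D3(BJ)/def2-SVP in the gas phase for the benzyl member, -30.0 kcal/mol, and that for the pentafluorophenyl member, -30.2 kcal/mol, are about the same.

How far does the effect hang on the method? The barrier in electronic energy above the separated molecules at B3LYP-D3(BJ)/def2-SVP in the gas phase for the pentafluorophenyl member, 18.0 kcal/mol, is lower than that for the benzyl member, 19.3 kcal/mol.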